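How far apart do the two calculations put the barrier of this step, and what should I allow for on a next step of the kind?

Let us start from the drawing and the groups at its reacting atoms: `N[c:3]1[nH][c:6](N)[c:4](O)[cH:8]1>>N[C@:3]12N[C@@:6]1(N)[C:4](O)=[CH:8]2`.

In this step, as in every member of its class, a carbon-carbon bond forms, an aromatic carbon-carbon bond becomes a double bond, two aromatic carbon-carbon bonds become single bonds and two aromatic carbon-nitrogen bonds become single bonds; the members are steps that start from one molecule, all from two public data sets and recomputed here.

Membership goes by the changing bonds and by which of them share an atom, not by what else the molecule bears; the largest member has 9 non-hydrogen atoms.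

The reactant is a pyrrole, a five-membered aromatic ring made up of C3, the ring nitrogen, C6, C4 and C8. The ring nitrogen carries a hydrogen and stands between C3 and C6. Each of these two carbons bears an amino group, and they are the pair that becomes bonded. C4, the ring neighbour of C6, bears a hydroxyl group. C8, the ring neighbour of C3, bears a hydrogen. The new bond is C6-C3, and it reaches across the ring, from one flank of the ring nitrogen to the other. C4-C8 rises to a double bond, while C6-C4 and C3-C8 each drop to a single bond. The product is bicyclic: a three-membered ring of C3, C6 and the nitrogen shares the new bond with a four-membered ring of C3, C6, C4 and C8. C3 and C6 are now saturated carbons, each bearing an amino group, and the new double bond carries the hydroxyl group at C4 and a hydrogen at C8.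

Barriers from the minimum at the reactant end of the path, in electronic energy, in the gas phase, on geometries optimised at B3LYP-D3(BJ)/def2-SVP.

-3.7 kcal/mol: by so much this step's barrier moves from B3LYP-D3(BJ)/def2-SVP, 83.1 kcal/mol, to ωB97M-V/def2-TZVP, 79.4 kcal/mol.

Its class, 60 steps computed alike, has a median of -2.7 kcal/mol for that change, with eight of ten from -3.5 kcal/mol to -1.8 kcal/mol: this step lies under the lower end of that span.

What carries over to a next step computed alike is the barrier at B3LYP-D3(BJ)/def2-SVP plus the class's median, with an allowance of 0.9 kcal/mol, as an estimate of the barrier at ωB97M-V/def2-TZVP: in the class itself that held for eight of ten or more of the steps.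

This step's own barriers, 83.1 kcal/mol at B3LYP-D3(BJ)/def2-SVP and 79.4 kcal/mol at ωB97M-V/def2-TZVP, differ by 3.7 kcal/mol; once the median is added the distance is 1.0 kcal/mol (the sum: 80.4 kcal/mol): outside the allowance.

This step is itself among the 60 steps counted.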